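`O=[C:2]([CH:3]=[N+:5]=[N-:8])[CH2:7]C(F)(F)F>>[N:8]#[N:5].O=[C:2]=[CH:3][CH2:7]C(F)(F)F`

`Cl[CH2:7][C:2]([CH:3]=[N+:5]=[N-:8])=[O:6]>>[N:8]#[N:5].Cl[CH2:7][CH:3]=[C:2]=[O:6]`

Read from left to right, both reactions drawn here are of one class: each is a Wolff rearrangement.

The one change between the two structures is the group on C7: a trifluoromethyl group in the trifluoromethyl member, a chlorine atom in the chloro member. The rest of the drawing is shared. Each starting molecule is a diazo ketone. Its carbonyl carbon C2 is joined on one side to C3, the diazo carbon, which carries one hydrogen and the nitrogen chain N5 and N8. On the other side C2 is joined to the methylene carbon C7. Reading the two drawings as a synthetic chemist reads any scheme, one bond forms, C7-C3, and two bonds break, C7-C2 and C3-N5. C2-C3 rises to a double bond, and N5-N8 to a triple bond. The changed group sits right on a reacting atom: C7 gains one bond and loses another. The group's own bonds stay as drawn, with the trifluoromethyl carbon or the chlorine still attached to C7. Each member gives dinitrogen, made up of N5 and N8, and a ketene, in which C2 carries the oxygen and is double-bonded to C3, and C3 bears C7 with its group.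

Both media use one set of geometries, optimised in the gas phase; the kind of energy and the level stay the same throughout: electronic energy, at B3LYP-D3(BJ)/def2-SVP; the two barriers have the same kind of zero: the reactant at its lowest located minimum; no lower barrier is named where the two lie within 1.0 kcal/mol.

For the trifluoromethyl member the barrier in the gas phase is 47.7 kcal/mol, for the chloro member it is 49.0 kcal/mol; the gap is 1.3 kcal/mol, and the lower barrier is the trifluoromethyl member's.

The trifluoromethyl member comes to a barrier of 45.5 kcal/mol in a conductor-like polarizable continuum model of acetonitrile, the chloro member to one of 46.6 kcal/mol: the trifluoromethyl member has the lower barrier, by 1.1 kcal/mol.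

Going from the gas phase to the conductor-like model of acetonitrile, the barrier of the trifluoromethyl member moves by -2.2 kcal/mol, that of the chloro member by -2.4 kcal/mol: the gap (the chloro member's barrier less the trifluoromethyl member's) goes from +1.3 kcal/mol to +1.1 kcal/mol and so moves by 0.2 kcal/mol.

With 65 pairs of 69 reactions of this class counted, a single barrier moves by a median of 0.5 kcal/mol, the gap of a pair by a median of 0.3 kcal/mol, signs left aside; eight of ten gaps stay within 0.7 kcal/mol; 24 of the pairs have a gap that is called in the gas phase: in the conductor-like model of acetonitrile the order is kept in 19 of these, turned round in none and too close to call in 5; this pair is one of those counted.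

Where a further pair of the class comes in, the gap in the gas phase stands for the gap in the conductor-like model of acetonitrile, give or take 0.7 kcal/mol in eight cases of ten; against a gap's 0.3 kcal/mol, a barrier's own median move is 0.5 kcal/mol: more, but not twice as much; how true the continuum model is lies outside these numbers.

Here the gap moves by 0.2 kcal/mol, which is within the allowance of 0.7 kcal/mol; the order of the two holds, with the trifluoromethyl member the lower in the gas phase as in the conductor-like model of acetonitrile.

How often such an estimate holds was counted on some computed cases of the class; for further cases it may hold less often.

Outside that comparison, on the same geometries, the more reliable ωB97M-V/def2-TZVP gives gas-phase barriers of 36.8 kcal/mol for the trifluoromethyl member and 38.0 kcal/mol for the chloro member.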